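Question: for the addition of `CN(C)C(=O)[CH:2]=[N+:5]=[N-:1]` to `[CH:7]#[C:9]C(F)(F)F`, which bonds change, and how does the computed barrier depend on the level at which the energy is evaluated?

Two new bonds have to be made, C2-C9 and N1-C7. No bond is broken outright. Reading the labelled reaction `CN(C)C(=O)[CH:2]=[N+:5]=[N-:1].FC(F)(F)[C:9]#[CH:7]>>CN(C)C(=O)[C@H:2]1[N:5]=[N:1][CH:7]=[C:9]1C(F)(F)F`, C2 is the carbon atom that carries the dimethylamide carbonyl group, N5 is the central nitrogen atom with the formal positive charge, and N1 is the terminal nitrogen atom with the formal negative charge. In the alkyne, C9 bears the trifluoromethyl group and C7 bears the hydrogen atom. C2-N5 drops to a single bond, and the triple bond C9-C7 becomes a double bond in the product. Both formal charges are gone in `CN(C)C(=O)[C@H:2]1[N:5]=[N:1][CH:7]=[C:9]1C(F)(F)F`, a ring of five atoms as drawn, in which C2 is a stereocentre next to C9.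

At the saddle point the reacting atoms C2, N5, N1, C7 and C9 form a ring of five atoms, with the amide carbonyl group s-cis to the reacting C2-N5 double bond. The saddle point and the minima on both sides were optimised at B3LYP-D3(BJ)/def2-SVP in the gas phase; every other level is a single point on those geometries.

How high is the barrier, and by how much does the number differ when the energy is taken at the other two levels? A convention comes before any energy: unless something else is named, an energy here is an electronic energy at B3LYP-D3(BJ)/def2-SVP in the gas phase, and a barrier is counted from the separated molecules.

The shifts come before the absolute values. For the level that shares its functional name with the geometry's own level, set against B3LYP-D3(BJ)/def2-SVP, B3LYP/6-31G(d)//B3LYP-D3(BJ)/def2-SVP raises the barrier, counted from the separated molecules, by 6.5 kcal/mol, both in electronic energy in the gas phase (this shift includes the effect of dropping the dispersion correction). For the remaining level, set against B3LYP-D3(BJ)/def2-SVP, PBE0-D3(BJ)/def2-TZVP//B3LYP-D3(BJ)/def2-SVP raises the barrier, counted from the separated molecules, by 3.7 kcal/mol, both in electronic energy in the gas phase.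

What are the barriers themselves, in this order of levels? In the calculation, with the saddle point and the minima on both sides kept as optimised at B3LYP-D3(BJ)/def2-SVP, the barrier in electronic energy above the separated molecules in the gas phase comes to 8.3 kcal/mol at B3LYP-D3(BJ)/def2-SVP, 14.8 kcal/mol at B3LYP/6-31G(d) and 12.0 kcal/mol at PBE0-D3(BJ)/def2-TZVP.

What does the step release at each of these levels? At the geometry's own level the computed value is a reaction energy of -53.3 kcal/mol in electronic energy between the separate, relaxed molecules of the two sides at B3LYP-D3(BJ)/def2-SVP in the gas phase. The second level yields a reaction energy of -48.8 kcal/mol in electronic energy between the separate, relaxed molecules of the two sides at B3LYP/6-31G(d)//B3LYP-D3(BJ)/def2-SVP in the gas phase. The third level leaves a reaction energy of -55.9 kcal/mol in electronic energy between the separate, relaxed molecules of the two sides at PBE0-D3(BJ)/def2-TZVP//B3LYP-D3(BJ)/def2-SVP in the gas phase.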